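Two new bonds have to be made in `CC(C)/[CH:4]=[S+:3]/[O-:9].C/[CH:6]=[CH:7]/OC(F)(F)F>>CC(C)[C@H:4]1[S:3][O:9][C@@H:7](OC(F)(F)F)[C@@H:6]1C`: C4-C6 and O9-C7. In the same step C4-S3 drops to a single bond and C6-C7 drops to a single bond, and every atom of the two reactants stays in the one product. As drawn, from left to right, this step is a 1,3-dipolar cycloaddition of a sulfine (a thiocarbonyl oxide) to an alkene. The sulfine `CC(C)/[CH:4]=[S+:3]/[O-:9]` has C4 doubly bonded to S3, and C4 carries one hydrogen and an isopropyl group. S3 bears a formal positive charge, and O9, singly bonded to S3, bears a formal negative charge. The alkene `C/[CH:6]=[CH:7]/OC(F)(F)F` has its double bond between C6 and C7. C6 carries one hydrogen and a methyl group. C7 carries one hydrogen and a trifluoromethoxy group, joined through an oxygen atom whose other neighbour is a carbon bearing three fluorine atoms. The two ends of the three-atom unit C4, S3, O9 are the atoms that take up new bonds: C4 bonds to C6, the carbon with the methyl group, and O9 bonds to C7, the carbon with the trifluoromethoxy group. S3 takes up no new bond and stays between C4 and O9. The product `CC(C)[C@H:4]1[S:3][O:9][C@@H:7](OC(F)(F)F)[C@@H:6]1C` is a saturated ring of five atoms, running C4, S3, O9, C7, C6 and back to C4: three carbons, one sulfur and one oxygen. The formal charges of the sulfine are absent from it, and S3 is drawn neutral with two neighbours, C4 and O9. The isopropyl group stays on C4, the methyl group on C6 and the trifluoromethoxy group on C7. The two alkyl groups therefore stand on neighbouring ring atoms, joined by the new bond C4-C6. C7 is bonded to two oxygen atoms, O9 in the ring and the oxygen of the trifluoromethoxy group outside it. C4, C6 and C7 are each drawn with a defined configuration, which makes three stereocentres in the product. At the saddle point the reacting atoms form a ring of five atoms, and the shape is exo. Endo and exo go by the alkene's methyl group here, and not by its ether group. A bond's progress is the share made of its change in Wiberg bond order from end to end of the path; the energies, electronic, in the gas phase, at B3LYP-D3(BJ)/def2-SVP, count from the complex of the two partners. This step's barrier is 17.9 kcal/mol and its reaction energy -38.2 kcal/mol. The saddle point has C4-C6 at 2.20 Å (bond order 0.39) and O9-C7 at 2.21 Å (bond order 0.28). At the saddle point the two forming bonds have come 33% of their way on the mean; its class, 299 steps computed alike, has a median of 37%, with eight of ten from 33% to 39%: this step lies at the lower edge of that span, within a point of its end. Up to a reaction energy of -30.6 kcal/mol, their median, these steps make up the more downhill half, with saddle points at a median of 36%; the other half at 38%: in this class the bonds have come less far at the saddle points of the more downhill steps; this step is of the more downhill half. Three classes computed alike, in the order of their median reaction energies, each with that median and with the median of how far the bonds have come at its saddle points: a 1,3-dipolar cycloaddition of a sulfine (a thiocarbonyl oxide) to an alkyne, 405 steps: -57.5 kcal/mol, 30%; this step's class, 299 steps: -30.6 kcal/mol, 37%; a 1,5-shift of an acyl group between the two oxygens of an enol ester of a 1,3-dicarbonyl compound, 73 steps: +0.3 kcal/mol, 50%. In this step's class the bonds have come within 4 points of the class's median in eight of ten or more of the steps: so much to allow for on a next step of the class; less far the more downhill that next step is. The def2-SVP basis is too small for the bonds of oxidised sulfur. With the geometries unchanged, a better level, ωB97M-V/def2-TZVP, gives this step a barrier of 24.8 kcal/mol and a reaction energy of -33.8 kcal/mol. At ωB97M-V/def2-TZVP the median reaction energy for this step's class would be about -27 kcal/mol in place of -30.6 kcal/mol. At ωB97M-V/def2-TZVP the median reaction energy for the 1,3-dipolar cycloaddition of a sulfine to an alkyne would be about -50 kcal/mol in place of -57.5 kcal/mol.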